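The forecaster could see the two structures, the bonds that change, the level and the medium. It could see no number of the calculation.

What do the structures offer? Partner A is `[CH3:8]O`, which bears H8 and C8, and partner B is `C[CH:2]1[O:6][CH:5]1NO`, which bears C2, C5 and O6. Partner A is a small alcohol, with a hydroxyl group on C8. Partner B is a three-membered ring holding one oxygen. A methyl group stands on C2 and a hydroxylamino group on C5. C2-H8 and C8-C2 form. C8-H8, C2-C5 and C2-O6 break. C5-O6 rises to a double bond. H8 and C8 both end up on C2, and O6 ends up as the carbonyl oxygen on C5.

What barrier might such a change have? The forecaster reasoned that many bonds change here around one carbon. It argued that no ionic intermediate would form and that no pi system would steer the electrons around a closed cycle. It concluded that the step should be a forbidden-type process. The barrier should then lie near the range where homolytic bond strengths become comparable.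

What should the transition state look like? The forecaster reasoned that H8 should stand about midway between C8 and C2, since the bond broken and the bond formed would be of similar strength. C2-H8 should then have the length of a midway point. The forecaster thought C2-O6 would be stretched so that O6 could begin to take on carbonyl character toward C5. It reasoned that this bond would stay unsevered, because carbonyl formation would drive the late part of the path. The forecaster concluded that the geometry would be intermediate overall, with bond breaking under way but incomplete. It expected a central transition state.

How high is the barrier in the calculation? Unless something else is named, an energy here is an electronic energy at M06-2X/def2-TZVP on geometries from B3LYP-D3(BJ)/def2-SVP in the gas phase, and a barrier is counted from the complex of the two partners. For the step as a whole the computed result is a -30.8 kcal/mol reaction energy in electronic energy between the minima at the two ends of the path at M06-2X/def2-TZVP//B3LYP-D3(BJ)/def2-SVP in the gas phase. For the climb itself the calculation gives a barrier in electronic energy above the complex of the two partners at M06-2X/def2-TZVP//B3LYP-D3(BJ)/def2-SVP in the gas phase that comes to 85.9 kcal/mol. The blind forecast of 85.0 kcal/mol for the barrier in electronic energy above the complex of the two partners at M06-2X/def2-TZVP//B3LYP-D3(BJ)/def2-SVP in the gas phase lies 0.9 kcal/mol under the calculated value and counts as a hit.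

Where does H8 stand? The optimised structure starts from C8-H8 at 1.11 Å at the reactant end of the path and reaches C8-H8 at 1.31 Å at the transition state. On the receiving carbon the path ends with C2-H8 at 1.11 Å at the product end of the path, and the transition state has C2-H8 at 1.24 Å at the transition state. The forecast of 1.40 Å for C2-H8 is 0.16 Å longer than the calculated value.

And the ring bond to oxygen? It begins as C2-O6 at 1.44 Å at the reactant end of the path, and the transition state has C2-O6 at 2.43 Å at the transition state. For this distance, the forecast of 2.05 Å for C2-O6 is 0.38 Å shorter than the calculated value.

What of the two carbon-carbon bonds at C2? The transition state carries C8-C2 at 1.97 Å and C2-C5 at 1.81 Å, and the ring bond began as C2-C5 at 1.47 Å at the reactant end of the path.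

How far has each bond come at this point? The charges are IAO charges and the bond orders are of Wiberg's kind, in the IAO basis, at B3LYP-D3(BJ)/def2-SVP. The bond order of C2-H8 at the transition state, 0.46, and that of C8-C2, 0.42, are about the same. The bond order of C2-C5 at the transition state, 0.60, is larger than that of C2-O6, 0.15, and the carbonyl to come shows a C5-O6 bond order of 1.45 at the transition state. On the forming side, C2-H8 has covered 48% of the way to its product bond order, and C8-C2 has covered 42% of the way to its product bond order. On the breaking side, C8-H8 has covered 58% of the way to its product bond order, and C2-C5 has covered 37% of the way to its product bond order. C2-O6 has covered 84% of the way to its product bond order. The path runs in one stage, and along the path C2-C5 lags behind C2-O6. Along the path C8-C2 and C2-C5 change together. On average the several forming and breaking bonds stand at 54% of their change in bond order at the transition state. The blind forecast that the transition state would be central holds: this is a central transition state.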